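The bonds that have to be made and broken in `COC(=O)[C@@H:1](C)[C:5](=O)[CH:7]=[N+:8]=[N-:6]>>COC(=O)[C@@H:1](C)[CH:7]=[C:5]=O.[N:8]#[N:6]` are three: C1-C7 forms, while C1-C5 and C7-N8 break. The starting molecule is an open-chain diazoketone with no ring, and its carbonyl carbon, C5, stands between two other carbons. On one side is C1, a saturated carbon with a defined configuration as drawn; it carries a hydrogen, a methyl group and a methyl ester group, whose carbonyl carbon is the direct neighbour of C1. On the other side is C7, which carries one hydrogen and the diazo group. In that group N8 is bound to C7 and bears the formal positive charge, and the terminal N6 bears the formal negative charge, so the molecule as a whole has no net charge. Two products emerge from this one molecule. The organic product is a ketene: C5-C7 rises to a double bond, which gives C5 two double bonds, one to C7 and one to its oxygen, and gives C7 the new neighbour C1 beside its hydrogen. The other product is dinitrogen, in which N8-N6 rises to a triple bond. Of this reaction's class 47 reactions are computed by us and summarised on a card (the numbers of one class's reactions, counted together); each is, as drawn, a Wolff rearrangement; they all start from a diazoketone whose carbonyl carbon is bound to a CH2 group or a saturated CH group. At ωB97M-V/def2-TZVP//B3LYP-D3(BJ)/def2-SVP in the gas phase, all energies are electronic; a barrier counts from the minimum at the reactant end of the path. The card's barriers: median 33.9 kcal/mol; eight in ten from 32.7 kcal/mol to 37.0 kcal/mol. Estimating each member by the median of all the others gives a mean absolute error of 1.4 kcal/mol, and 81% of the members come out within two kcal/mol. For this reaction, left out of the count, the card says 33.9 kcal/mol. For this reaction the calculation gives a barrier of 37.0 kcal/mol. Held against the range that eight in ten of the card's barriers fill, this barrier lies at its upper edge, within 0.1 kcal/mol of that end. Estimate and calculation lie 3.1 kcal/mol apart, the estimate too low; on the mean the card errs by 1.4 kcal/mol, so this miss is the larger. At the saddle point, for C1-C7 the card's middle eight tenths run from 2.21 Å to 2.28 Å, the card's estimate is 2.24 Å, the calculated length 2.28 Å; for C1-C5 the card's middle eight tenths run from 1.59 Å to 1.66 Å, the card's estimate is 1.61 Å, the calculated length 1.66 Å; for C7-N8 the card's middle eight tenths run from 2.09 Å to 2.22 Å, the card's estimate is 2.15 Å, the calculated length 2.19 Å.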